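`C[CH:2]=[C:7]=O.CC(C)OC[CH:4]=[O:3]`

The bonds to make and break all sit among C2, C7, C4 and O3 in this drawing: `C[CH:2]=[C:7]=O.CC(C)OC[CH:4]=[O:3]>>CC(C)OC[C@H:4]1[C@@H:2](C)[C:7](=O)[O:3]1`. As drawn, from left to right, this step is a [2+2] cycloaddition of a ketene with a carbonyl compound to a beta-lactone. On the left stands the ketene `C[CH:2]=[C:7]=O`: C2 carries a methyl group and a hydrogen and is double-bonded to C7, and C7 is double-bonded to an oxygen that has no label. The other molecule, `CC(C)OC[CH:4]=[O:3]`, is an aldehyde: C4 carries a hydrogen, is double-bonded to O3, and is attached to a methylene group that leads through an ether oxygen to an isopropyl group. On the right stands the beta-lactone `CC(C)OC[C@H:4]1[C@@H:2](C)[C:7](=O)[O:3]1`. Two bonds form, C2-C4 and C7-O3. C2-C7 drops to a single bond, and C4-O3 drops to a single bond; neither pair of atoms comes apart. The four-membered ring runs C2, C4, O3, C7, with C7 as the carbonyl carbon of the lactone. C2 bears the methyl group and a hydrogen, C4 bears the isopropoxymethyl chain and a hydrogen, and the product is drawn with a defined configuration at each of these two ring carbons. Each reaction energy is taken between the separate, relaxed molecules of the two sides; the geometries come from B3LYP-D3(BJ)/def2-SVP and stay the same at both levels; electronic energies in the gas phase are used throughout. At B3LYP/def2-SVP this step's reaction energy is -31.1 kcal/mol; at B3LYP-D3(BJ)/def2-SVP it is -37.7 kcal/mol: a shift of -6.6 kcal/mol. Among the 383 steps counted for this class, the shift has a median of -5.6 kcal/mol, eight of ten from -7.2 kcal/mol to -4.3 kcal/mol; this step is among those counted and lies inside that span. Given a further step of the class, take 5.6 kcal/mol off the value at B3LYP/def2-SVP, and the result estimates its reaction energy at B3LYP-D3(BJ)/def2-SVP, with a margin of 1.6 kcal/mol, that span's farthest reach from its median; it is the shift's spread that the margin measures: how near either level comes to the true value is another matter. On this step: -31.1 kcal/mol less 5.6 kcal/mol gives -36.7 kcal/mol, where B3LYP-D3(BJ)/def2-SVP gives -37.7 kcal/mol, 1.0 kcal/mol away, inside the margin.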